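Student: What has to happen to the bonds in `COC(=O)C[C:9]#[N+:6][CH-:3]/[C:5](C)=[N:4]/C1CC1>>COC(=O)C[c:9]1[n:6][cH:3][c:5](C)[n:4]1C1CC1`?

Tutor: Let us start with the drawing. One bond has to form, C9-N4, and no bond breaks as drawn. As drawn, from left to right, this step is a ring closure of a C-imidoyl nitrile ylide to an imidazole. Now walk along the chain of the reactant, `COC(=O)C[C:9]#[N+:6][CH-:3]/[C:5](C)=[N:4]/C1CC1`. C9 is joined to N6 by a triple bond, N6 is joined to C3, C3 to C5, and C5 is joined to N4 by a double bond. The new bond therefore ties the two ends of this chain to each other. The product, `COC(=O)Cc1ncc(C)n1C1CC1`, holds a five-membered ring.

Next, look at what sits on those atoms. C9 bears a methylene group that leads on to the methyl ester group. C3 bears one hydrogen, C5 a methyl group and N4 a cyclopropyl group. The reactant carries a formal positive charge on N6 and a formal negative charge on C3, and the product carries no formal charges. C3-C5 is drawn single in the reactant, and in the product it is a ring bond, as are C9-N6 and C5-N4.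

That leaves several open questions. How close are C9 and N4 at the transition state? How far has the new bond come there, and what has happened to its neighbours in the chain? Does charge pass from N4 to C9 on the way? How high is the barrier, and where does the step end?

Take the distance. The saddle point, with a single imaginary frequency of 99i cm-1, has C9-N4 at 2.59 Å at the transition state. The closed ring has C9-N4 at 1.38 Å at the product end of the path.

Now the bonding. Charges are IAO charges and bond orders are Wiberg bond orders in the IAO basis, at B3LYP-D3(BJ)/def2-SVP. The calculation finds C9-N4 with a bond order of 0.17 at the transition state, and C9-N4 has made 9% of its change in bond order. Around the new bond stand C9-N6 with a bond order of 2.00, C5-N4 with a bond order of 1.70 and C3-C5 with a bond order of 1.13. The transition state is early.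

What about the charge? N4 starts with a charge of -0.32 e on N4 at the reactant end of the path and has a charge of -0.31 e on N4 at the transition state. C9 carries a charge of 0.01 e on C9 at the reactant end of the path and a charge of 0.05 e on C9 at the transition state.

That brings us to the energy. Here the level is ωB97M-V/def2-TZVP//B3LYP-D3(BJ)/def2-SVP in the gas phase, energies are told in electronic energy and a barrier is measured from the reactant at its lowest located minimum, save where something else is named. The climb to the transition state comes out as a 0.6 kcal/mol barrier at ωB97M-V/def2-TZVP//B3LYP-D3(BJ)/def2-SVP in the gas phase, in electronic energy, above the reactant at its lowest located minimum. The step ends with a -66.5 kcal/mol reaction energy at ωB97M-V/def2-TZVP//B3LYP-D3(BJ)/def2-SVP in the gas phase, in electronic energy, between the reactant and the product, each at its lowest located minimum.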